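The case under discussion is drawn as `C1COC([C:8]#[N+:7][S-:1])O1.COC(=O)[C:6]#[N:3]>>COC(=O)[c:6]1[s:1][n:7][c:8](C2OCCO2)[n:3]1`. On the left, C8 is triple-bonded to N7, which carries a formal positive charge, and S1, bonded to N7, carries a formal negative charge. C8 also bears a ring with two oxygen atoms, attached through the ring carbon that stands between them. That ring has five members. In the second molecule, C6 is triple-bonded to N3 and carries the ester group. Two bonds form, C8-N3 and S1-C6, and S1, N7, C8, N3 and C6 make up the ring of the product. C8-N7 and N3-C6 are triple bonds on the left and ring bonds on the right.

The step drawn here, read from left to right, is a 1,3-dipolar cycloaddition of a nitrile sulfide to a cyano group.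

Partner A is `[S-:1][N+:7]#[C:8]C1OCCO1`, which bears S1, N7 and C8, and partner B is `COC(=O)[C:6]#[N:3]`, which bears N3 and C6. This leaves several questions open. How long are the two new bonds at the saddle point, how far has each come, and which partner gives electrons?

On the first of these, the optimised saddle point has C8-N3 at 2.09 Å and S1-C6 at 2.62 Å at the transition state. The new ring has a C8-N3 distance of 1.37 Å at the product end of the path and an S1-C6 distance of 1.74 Å. Progress needs a measure, and here the bond orders are of Wiberg's kind, in the IAO basis and the charges are IAO charges, at B3LYP-D3(BJ)/def2-SVP. The bond order of C8-N3 at the transition state, 0.28, and that of S1-C6, 0.25, are about the same. C8-N3 and S1-C6 are about equally far along at the transition state, and on average the two forming bonds stand at 22% of their change in bond order at the transition state. Of the two bonds drawn as triple, the calculation has C8-N7 with a bond order of 2.23 and N3-C6 with a bond order of 2.58. Where between reactant and product does this structure lie, and does the path pause on the way? The saddle point is early, and the path runs in one stage.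

How high is the step? The level is ωB97M-V/def2-TZVP//B3LYP-D3(BJ)/def2-SVP in the gas phase, the energies are given in enthalpy and a barrier is counted from the separated molecules, unless something else is named. The calculation gives a barrier of 2.6 kcal/mol above the separated molecules, in enthalpy at ωB97M-V/def2-TZVP//B3LYP-D3(BJ)/def2-SVP in the gas phase.

Which partner gives electrons on the way up? In partner A, the computed structures have S1 with a charge of -0.12 e at the reactant end of the path and S1 with a charge of 0.02 e at the transition state. In partner B, they have N3 with a charge of -0.21 e at the reactant end of the path and N3 with a charge of -0.25 e at the transition state. For the frontier orbitals, the gap from the HOMO of partner A to the LUMO of partner B at B3LYP-D3(BJ)/def2-SVP, 3.9 eV, is smaller than the gap from the HOMO of partner B to the LUMO of partner A at B3LYP-D3(BJ)/def2-SVP, 8.2 eV.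

What does it cost to bend each partner into shape? The electronic distortion energy of partner B at B3LYP-D3(BJ)/def2-SVP in the gas phase, 4.0 kcal/mol, is smaller than that of partner A, 14.1 kcal/mol. Against this cost stands an electronic interaction energy of -20.2 kcal/mol between the two distorted partners at the transition state at B3LYP-D3(BJ)/def2-SVP in the gas phase.

Where does the step end? It closes with a -64.3 kcal/mol reaction energy between the separate, relaxed molecules of the two sides, in enthalpy at ωB97M-V/def2-TZVP//B3LYP-D3(BJ)/def2-SVP in the gas phase.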